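Let me look at what is drawn. `C[C@H:3]([C:1](C1CC1)=[O:7])[Si:4](C)(C)C>>C/[CH:3]=[C:1](/C1CC1)[O:7][Si:4](C)(C)C` is the reaction in front of me. C3 carries a methyl group, one hydrogen and a trimethylsilyl group, whose silicon is Si4. C1 is the next atom along. It is a carbonyl carbon, double-bonded to O7, and it carries a cyclopropyl ring. Si4 sits on C3 and O7 sits on C1, and C3 and C1 are bonded to each other. Si4 has to travel from carbon to oxygen. I commit to that. Si4-O7 forms. Si4-C3 breaks. C3-C1 rises to a double bond. C1-O7 drops to a single bond.

Now the fork. One starting structure is `C[C@H:3]([C:1](=[O:7])C1CC1)[Si:4](C)(C)C`. Its mirror image is `C[C@@H:3]([C:1](=[O:7])C1CC1)[Si:4](C)(C)C`. The two differ in the drawn handedness at C3, but the hand is arbitrary: either enantiomer can take either path. The bond changes are the same on both paths, so I name each path by its alkene. The Z-alkene path ends at `C/[CH:3]=[C:1](\[O:7][Si:4](C)(C)C)C1CC1`, where the methyl group on C3 and O7 stand on the same side of the new double bond. The E-alkene path ends at `C/C=C(/O[Si](C)(C)C)C1CC1`, where the methyl group and the cyclopropyl ring stand on the same side.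

What would one expect from these structures? The forecaster pictured Si4 bridging C3 and O7. The forecaster reasoned that the mirror-image starting structures would share one energy, and that only the two transition states would need comparing. The forecaster reasoned that the methyl group and the cyclopropyl ring would lie roughly eclipsed on the E-alkene path. The forecaster argued that this contact would carry a penalty. The forecaster thought that the silyl group on the Z-alkene path would be lifted away from the forming alkene, and that the methyl group would mostly meet a small oxygen atom. The forecaster judged that the compact cyclopropyl ring would soften the penalty, and that the silicon substituents would add some counterweight on the Z-alkene path. The forecaster expected that the Z-alkene path would have the lower barrier, and it guessed a figure for the gap.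

The level is ωB97M-V/def2-TZVP//B3LYP-D3(BJ)/def2-SVP in the gas phase and the energies are given in electronic energy, unless something else is named; a barrier is counted from the reactant at its lowest located minimum. The blind forecast that the Z-alkene path would have the lower barrier does not hold: the barrier in electronic energy above the reactant at its lowest located minimum at ωB97M-V/def2-TZVP//B3LYP-D3(BJ)/def2-SVP in the gas phase on the Z-alkene path, 33.9 kcal/mol, is higher than that on the E-alkene path, 28.9 kcal/mol. For the size of the gap, the blind forecast of 1.5 kcal/mol for the gap by which the Z-alkene path would lie below the other, both barriers taken in electronic energy above the reactant at its lowest located minimum at ωB97M-V/def2-TZVP//B3LYP-D3(BJ)/def2-SVP in the gas phase, came out 6.5 kcal/mol too large.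

Now I follow each path to its saddle point. I need a yardstick for how far the bonds have come. By bond order is meant the Wiberg bond order in the IAO basis, by charge the IAO charge, at B3LYP-D3(BJ)/def2-SVP. The optimised structure on the first path has 1.98 Å for Si4-O7 and 2.33 Å for Si4-C3 at the Z-alkene transition state. The other saddle point has 1.97 Å for Si4-O7 and 2.29 Å for Si4-C3 at the E-alkene transition state. Si4-C3 and Si4-O7 are about equally far along at the E-alkene transition state. Where do the saddle points stand between reactant and product? The transition state is central in both paths.

What do the two barriers say side by side? The E-alkene path is favoured over the Z-alkene path, of the paths computed. In numbers, the barrier in electronic energy above the reactant at its lowest located minimum at ωB97M-V/def2-TZVP//B3LYP-D3(BJ)/def2-SVP in the gas phase of the E-alkene path lies 5.0 kcal/mol below that of the Z-alkene path.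

What separates the two saddle points? The two paths are about the same in the Si4-O7 distance, the charge on Si4, the charge on C3 and the charge on O7, all at the transition state. I spend my attention on what differs. Next I look at the bond that breaks. Si4-C3 at the Z-alkene transition state, 2.33 Å, is longer than that bond at the E-alkene transition state, 2.29 Å.

Now the reaction energies. The reaction energy in electronic energy between the separate, relaxed molecules of the two sides at ωB97M-V/def2-TZVP//B3LYP-D3(BJ)/def2-SVP in the gas phase on the Z-alkene path, -8.6 kcal/mol, and that on the E-alkene path, -7.6 kcal/mol, are about the same.

One more pair of barriers remains. The barrier in electronic energy above the reactant at its lowest located minimum at B3LYP-D3(BJ)/def2-SVP in the gas phase on the Z-alkene path, 37.4 kcal/mol, is higher than that on the E-alkene path, 32.2 kcal/mol.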